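Follow the reaction `CC(C)(C)[C+]([CH:3]=[CH2:7])/[CH:4]=[CH:5]/C>>CC(C)(C)C1=[CH:4][C@@H:5](C)[CH2:7][CH+:3]1` along its path from the reactant end to the product end, and state how high the barrier is.

C7-C5 forms and closes the ring. C7-C3 drops to a single bond, and C4-C5 drops to a single bond. In `[CH2:7]=[CH:3][C+](/[CH:4]=[CH:5]/C)C(C)(C)C` the central, unlabelled carbon carries the formal positive charge and three groups: a tert-butyl group, a vinyl arm made of C3 and C7, and a propenyl arm made of C4 and C5. C3 and C4 are the arm atoms bonded to the central carbon. C7 is the methylene end of the vinyl arm, and C5 is the end of the propenyl arm that bears the methyl group, so C7 and C5 are the two atoms that have to meet. In `C[C@@H:5]1[CH:4]=C(C(C)(C)C)[CH+:3][CH2:7]1` the central carbon and C4 share a double bond, C5 carries a hydrogen and the methyl group, C7 is a methylene group of the ring, and the formal positive charge stands on C3. The tert-butyl group stays on the central carbon. C5 is drawn as a stereocentre on the right-hand side alone. The ring of the drawn product has five members.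

The step drawn here, read from left to right, is a 4 pi electrocyclic ring closure of a pentadienyl cation.

For the path, energies are given in electronic energy at B3LYP-D3(BJ)/def2-SVP in the gas phase, unless something else is named, and a barrier is counted from the minimum at the reactant end of the path. For the bonds, the bond orders are of Wiberg's kind, in the IAO basis.

The bond to look at along the path is C7-C5, between the methylene end and the carbon with the methyl group. 1% into the stretch of the path in which the bonds change, the electronic energy at B3LYP-D3(BJ)/def2-SVP in the gas phase stands at 3.3 kcal/mol above the minimum at the reactant end of the path; C7-C5 is 2.70 Å long (bond order 0.11).

Where does the transition state lie? The transition state lies at 54% of the stretch of the path in which the bonds change.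

How far has the bond change come at the transition state? Judged by how far the bond change has come at the transition state, 37% (under 40% early, over 60% late), the transition state is early; the per cent of the stretch says where it lies on the way, which is another measure.

How high does the path climb? The calculation finds a barrier of 9.6 kcal/mol in electronic energy above the minimum at the reactant end of the path at B3LYP-D3(BJ)/def2-SVP in the gas phase. Beside it stands a barrier of 8.1 kcal/mol in electronic energy above the minimum at the reactant end of the path at ωB97M-V/def2-TZVP//B3LYP-D3(BJ)/def2-SVP in the gas phase.

At which place in the stretch is the new bond between C7 and C5 half changed? C7-C5 is half changed at 62% of the stretch of the path in which the bonds change. Along the path the bonds change in one stage.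

C7-C5 is again the bond to look at. 96% into the stretch of the path in which the bonds change, the electronic energy at B3LYP-D3(BJ)/def2-SVP in the gas phase stands at 5.1 kcal/mol below the minimum at the reactant end of the path; C7-C5 is 1.58 Å long (bond order 0.93). At 96% of that stretch the path is not yet at its end: the energy there lies 5.7 kcal/mol above the minimum at the product end of the path. The calculation gives a reaction energy in electronic energy between the minima at the two ends of the path at B3LYP-D3(BJ)/def2-SVP in the gas phase that comes to -10.8 kcal/mol.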